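The ring of atoms in which the bonds change has five members at the saddle point, and it is built in the reaction `[CH:9]#[N+:2][CH2-:5].C[C:8]#[C:3]c1ccccn1>>C[C:8]1=[C:3](c2ccccn2)[CH:9]=[N:2][CH2:5]1`.

As drawn, from left to right, this step is a 1,3-dipolar cycloaddition of a nitrile ylide to an alkyne.

What are the two molecules? `[CH:9]#[N+:2][CH2-:5]` is a chain of three heavy atoms: C9 bears one hydrogen and is triply bonded to N2, which carries the formal positive charge, and N2 is bonded to C5, a methylene end with the formal negative charge. `C[C:8]#[C:3]c1ccccn1` is an alkyne: C3 and C8 are joined by the triple bond, C8 bears a methyl group, and C3 bears a pyridine ring through the ring carbon next to the ring nitrogen.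

Which bonds change? Two bonds form: C9-C3 joins the end of the chain that bears hydrogen to the alkyne carbon with the pyridine ring, and C5-C8 joins the methylene end to the alkyne carbon with the methyl group. C9-N2 drops to a double bond, and so does C3-C8.

What is new in the product? `C[C:8]1=[C:3](c2ccccn2)[CH:9]=[N:2][CH2:5]1` holds a ring closed by the two new bonds. N2 and C5 now carry no formal charge, and C3 and C8 keep their pyridine ring and methyl group on a carbon-carbon double bond.

In this class two molecules meet at the saddle point; its barriers here are measured from the separated molecules, at B3LYP-D3(BJ)/def2-SVP, gas phase, on that level's own geometries and harmonic frequencies.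

The zero-point energy is the vibrational energy left at absolute zero; the saddle point's share less the starting point's is added to the electronic barrier.

For this step the calculation gives 7.7 kcal/mol in electronic energy and 8.7 kcal/mol with zero-point energy: its correction is +1.0 kcal/mol.

+0.9 kcal/mol is the median correction over 167 of the class's steps, and +0.5 kcal/mol to +1.2 kcal/mol holds four in five of them; the step told here lies inside that range.

An estimate for a further step of the class: its electronic barrier and 0.9 kcal/mol on top, give or take 0.4 kcal/mol; at least four counted steps in five bear that out.

The rule's answer for this step is 8.6 kcal/mol, the calculated barrier 8.7 kcal/mol; they part by 0.1 kcal/mol: inside the margin.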